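Which way round do `Fc1cccc([C:9]#[N+:3][O-:2])c1` and `CCO[C:7]#[CH:8]` join to a five-membered ring, and what separates the two ways?

Start with what sits on the reacting atoms. In the first molecule C9 carries the fluorophenyl ring and is triply bonded to N3. N3 bears a positive formal charge and is joined to O2, which bears a negative one. In the second molecule C7 carries the ethoxy group, and C8 is the terminal carbon with its hydrogen. Each molecule thus offers two ends, C9 and O2 on one side, C7 and C8 on the other, and there are two ways to pair them.

The path called substituted carbon at carbon is drawn as `Fc1cccc([C:9]#[N+:3][O-:2])c1.CCO[C:7]#[CH:8]>>CCO[c:7]1[c:9](-c2cccc(F)c2)[n:3][o:2][cH:8]1`. Here C9-C7 and O2-C8 form, and the product `CCOc1conc1-c1cccc(F)c1` has the carbon with the ethoxy group bonded directly to the carbon with the fluorophenyl ring. The path called substituted carbon at oxygen is drawn as `Fc1cccc([C:9]#[N+:3][O-:2])c1.CCO[C:7]#[CH:8]>>CCO[c:7]1[o:2][n:3][c:9](-c2cccc(F)c2)[cH:8]1`. Here C9-C8 and O2-C7 form, and in the product `CCO[c:7]1[cH:8][c:9](-c2cccc(F)c2)[n:3][o:2]1` the carbon with the ethoxy group is bonded to O2, while C8 with its hydrogen stands between C7 and C9. The ring of each product holds the same five atoms: C7, C8, C9, N3 and O2.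

The forecaster reasoned that the lone pair of the ethoxy oxygen would push electron density through the triple bond onto C8. The forecaster judged that C8 would then be the nucleophilic end of the alkyne and that C7 would be electron-poor. The forecaster thought that C9 would be the electrophilic end of the other molecule and that O2 would be its nucleophilic end. The forecaster argued that the matched pairing would join C9 to C8 and O2 to C7. The forecaster reasoned that the rival pairing would bring C7 up to C9 and set their two substituents side by side. The forecaster expected that the substituted carbon at oxygen path would have the lower barrier, and it guessed a size for the gap.

Here the level is ωB97M-V/def2-TZVP//B3LYP-D3(BJ)/def2-SVP in the gas phase, energies are told in electronic energy and a barrier is measured from the separated molecules, save where something else is named. On the order of the two barriers, the blind forecast that the substituted carbon at oxygen path would have the lower barrier holds: the barrier in electronic energy above the separated molecules at ωB97M-V/def2-TZVP//B3LYP-D3(BJ)/def2-SVP in the gas phase on the substituted carbon at carbon path, 16.0 kcal/mol, is higher than that on the substituted carbon at oxygen path, 13.0 kcal/mol. The blind forecast of 4.0 kcal/mol for the gap by which the substituted carbon at oxygen path would lie below the other, both barriers taken in electronic energy above the separated molecules at ωB97M-V/def2-TZVP//B3LYP-D3(BJ)/def2-SVP in the gas phase, came out 1.0 kcal/mol too large, which counts as a hit. The substituted carbon at oxygen path is favoured over the substituted carbon at carbon path, of the paths computed. In the calculation, the barrier in electronic energy above the separated molecules at ωB97M-V/def2-TZVP//B3LYP-D3(BJ)/def2-SVP in the gas phase of the substituted carbon at carbon path lies 3.0 kcal/mol above that of the substituted carbon at oxygen path.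

Now to the structures behind these barriers. Both paths pass through a ring of five reacting atoms at the transition state, and the distances of the forming bonds describe how that ring is built. For the pairing of C9 with C7, the optimised structure has C9-C7 at 2.24 Å and O2-C8 at 2.32 Å at the transition state of the substituted carbon at carbon path. For the pairing of C9 with C8, the optimised structure has C9-C8 at 2.15 Å and O2-C7 at 2.78 Å at the transition state of the substituted carbon at oxygen path.

By bond order is meant the Wiberg bond order in the IAO basis, at B3LYP-D3(BJ)/def2-SVP. How far have the two forming bonds come on each path? The mean share of their change in bond order that the two forming bonds have made at the transition state of the substituted carbon at oxygen path, 17%, and that at the transition state of the substituted carbon at carbon path, 20%, are about the same. As for the position on the path, the transition state is early in both paths. How evenly do the two forming bonds share that progress? The synchronicity at the transition state of the substituted carbon at oxygen path, 0.62, is smaller than that at the transition state of the substituted carbon at carbon path, 0.91.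

The two ring products close the account of the paths, and the reaction energy in electronic energy between the separate, relaxed molecules of the two sides at ωB97M-V/def2-TZVP//B3LYP-D3(BJ)/def2-SVP in the gas phase on the substituted carbon at carbon path, -87.9 kcal/mol, is higher than that on the substituted carbon at oxygen path, -94.9 kcal/mol. For the level of the geometries, the barrier in electronic energy above the separated molecules at B3LYP-D3(BJ)/def2-SVP in the gas phase on the substituted carbon at oxygen path, 7.3 kcal/mol, is lower than that on the substituted carbon at carbon path, 11.2 kcal/mol.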